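Let me look at what is drawn. The chloro member is my starting drawing: `Cl/[CH:7]=[CH:2]/[CH:3]=[CH2:8].Fc1cc(F)cc(C[CH:5]=[O:9])c1>>Fc1cc(F)cc(C[C@H:5]2[CH2:8][CH:3]=[CH:2][C@H:7](Cl)[O:9]2)c1`. The diene `[CH2:8]=[CH:3]/[CH:2]=[CH:7]/Cl` has a chlorine on C7, at one end of its four-carbon chain. C8, at the other end, is a plain methylene. The aldehyde `[O:9]=[CH:5]Cc1cc(F)cc(F)c1` has its carbonyl carbon C5 next to a methylene that carries the difluorophenyl ring. O9 is the carbonyl oxygen. That aldehyde is the same in all four members.

Now the bonds. Two bonds form: C8-C5 and C7-O9. I pair the methylene end with the carbonyl carbon and the substituted end with the oxygen. C5-O9 drops to a single bond. C8-C3 drops to a single bond, and so does C2-C7. C3-C2 rises to a double bond. The reacting atoms make a ring of six atoms in every member. The product `Fc1cc(F)cc(C[C@H:5]2[CH2:8][CH:3]=[CH:2][C@H:7](Cl)[O:9]2)c1` has its ring closed through O9, with the double bond between C2 and C3. C7 now bears both O9 and the chlorine. C5 bears O9 and the side chain.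

What changes between members? One group, on C7. The nitro member has `[CH2:8]=[CH:3]/[CH:2]=[CH:7]/[N+](=O)[O-]`, the trifluoromethyl member has `[CH2:8]=[CH:3]/[CH:2]=[CH:7]/C(F)(F)F`, and the hydrogen member has `[CH2:8]=[CH:3][CH:2]=[CH2:7]`. The varied group stands directly on a reacting atom, the one that takes the oxygen. It stands three bonds from C8. I sort the members by what touches C7. The chloro member has one halogen atom there. The nitro member has a nitrogen with a formal plus charge, bearing two oxygens, one of them with a formal minus charge. The trifluoromethyl member has a carbon with three fluorines. The hydrogen member has neither: its C7 is a plain methylene, as C8 is, and its diene is symmetric as drawn. That gives me three kinds: a lone atom, two many-atom groups, and plain hydrogen.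

What would one expect from the structures alone? The forecaster reasoned that the diene would feed electrons into the carbonyl. It reasoned that positive character would gather over C3, C2 and C7 on the way up. A group that stabilized that charge at C7 should lower the barrier, and a group that drained the diene should raise it. The forecaster judged that the chloro group could give a lone pair to that terminus. It expected the chloro member to come lowest, slightly below the hydrogen member. The hydrogen member would stand next as the neutral reference. The forecaster thought that the trifluoromethyl group would have no lone pair to offer. It expected that group to deactivate the diene and to put the barrier above the hydrogen member. The forecaster argued that the nitro group would withdraw the strongest of all, and it expected the nitro member to sit highest.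

Now the energies. Unless the sentence names something else, read every energy as electronic energy at ωB97M-V/def2-TZVP on geometries from B3LYP-D3(BJ)/def2-SVP in the gas phase and every barrier as measured from the separated molecules. Each member's transition state is the exo one; the endo paths are not compared here. For the four barriers, the blind forecast that the barriers would rise in the order the chloro member, the hydrogen member, the trifluoromethyl member and the nitro member holds as far as the calculation tells them apart: in rising order of the barrier in electronic energy above the separated molecules at ωB97M-V/def2-TZVP//B3LYP-D3(BJ)/def2-SVP in the gas phase: the chloro member, 22.7 kcal/mol; the hydrogen member, 24.3 kcal/mol; the trifluoromethyl member, 25.4 kcal/mol, and the nitro member, 26.2 kcal/mol, about the same. The whole spread comes to a range of 3.5 kcal/mol between the lowest and the highest value of the barrier in electronic energy above the separated molecules at ωB97M-V/def2-TZVP//B3LYP-D3(BJ)/def2-SVP in the gas phase in the series. I check the geometry method as well, and its barriers span a range of 3.5 kcal/mol between the lowest and the highest value of the barrier in electronic energy above the separated molecules at B3LYP-D3(BJ)/def2-SVP in the gas phase in the series.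

Which other quantity moves with those barriers? I start with the distances at the saddle point. The chloro saddle point has 2.00 Å for C8-C5 and 2.08 Å for C7-O9 at the transition state of the chloro member. The hydrogen member comes with 2.05 Å for C8-C5 and 2.05 Å for C7-O9 at the transition state of the hydrogen member. For the trifluoromethyl member I find 2.05 Å for C8-C5 and 2.02 Å for C7-O9 at the transition state of the trifluoromethyl member. The nitro member shows 2.02 Å for C8-C5 and 1.99 Å for C7-O9 at the transition state of the nitro member. Does the C7-O9 distance go along with the barrier here?

Among the four members, in every pair that differs in both, the lower barrier in electronic energy above the separated molecules at ωB97M-V/def2-TZVP//B3LYP-D3(BJ)/def2-SVP in the gas phase goes with the longer C7-O9 distance at the transition state; in two further pairs the barrier differs though that distance does not.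

Next come the reaction energies. In rising order of the reaction energy in electronic energy between the separate, relaxed molecules of the two sides at ωB97M-V/def2-TZVP//B3LYP-D3(BJ)/def2-SVP in the gas phase: the chloro member, -34.2 kcal/mol, and the nitro member, -33.3 kcal/mol, about the same; the trifluoromethyl member, -29.8 kcal/mol, and the hydrogen member, -29.2 kcal/mol, about the same. Does the reaction energy go along with the barrier here?

Among the four members, in two of the three pairs that differ in both, the lower barrier in electronic energy above the separated molecules at ωB97M-V/def2-TZVP//B3LYP-D3(BJ)/def2-SVP in the gas phase goes with the lower reaction energy between the separate, relaxed molecules of the two sides, in the other one with the higher: the two do not go one way together; in two further pairs the barrier differs though the reaction energy does not.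

One convention before I go on: by bond order is meant the Wiberg bond order in the IAO basis, at B3LYP-D3(BJ)/def2-SVP. Now I ask how far the two new bonds have come at the saddle point. On average the two forming bonds stand at 40% of their change in bond order at the transition state of the chloro member, and on average the two forming bonds stand at 41% of their change in bond order at the transition state of the hydrogen member. For the two members with the many-atom groups, on average the two forming bonds stand at 42% of their change in bond order at the transition state of the nitro member, and on average the two forming bonds stand at 42% of their change in bond order at the transition state of the trifluoromethyl member.

I place each saddle point on the path. The transition state of the chloro member is early, and the transition state of the hydrogen member is central. The transition state of the nitro member is central, and the transition state of the trifluoromethyl member is central.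

Last question: how evenly do the two bonds change? In rising order of the synchronicity at the transition state: the chloro member, 0.75; the nitro member, 0.84, and the hydrogen member, 0.86, and the trifluoromethyl member, 0.87, about the same. I look once again at the chloro member: at the transition state of the chloro member, C7-O9 is less advanced than C8-C5.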